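`O=[C:3]1[CH2:5][C@@H:7](c2ccoc2)[O:1]1`

Note to self: start from the drawing. C7 carries a furan ring and one hydrogen, and it is the one stereocentre in the molecule. The furan is attached through a ring carbon that has one carbon between it and the furan oxygen. C5, next to C7, is a methylene with two hydrogens. C3 carries a carbonyl oxygen and no hydrogen. O1 is the ring oxygen, bonded to C3 and to C7. The reactant is `O=[C:3]1[CH2:5][C@@H:7](c2ccoc2)[O:1]1`. The lactone is a four-membered ring.

The step as drawn is `O=[C:3]1[CH2:5][C@@H:7](c2ccoc2)[O:1]1>>O=[C:3]=[O:1].c1cc([CH:7]=[CH2:5])co1`.

As drawn, from left to right, this step is a loss of carbon dioxide from a beta-lactone ([2+2] cycloreversion to an alkene).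

Now walk around the ring by its labels. O1 is bonded to C3, C3 to C5, C5 to C7 and C7 back to O1, so those four atoms close the ring. Two bonds break: C5-C3 and C7-O1. C5-C3 joins the methylene to the carbonyl carbon. C7-O1 joins the furan-bearing carbon to the ring oxygen. These two bonds are opposite edges of the ring, so it comes apart into two fragments of two ring atoms each, C3 with O1 and C5 with C7.

Take the first fragment. C3 keeps O1 and its carbonyl oxygen, and O1-C3 rises to a double bond. That gives `O=[C:3]=[O:1]`, carbon dioxide, with C3 between two oxygens. The carbonyl oxygen carries no label and is double-bonded to C3 on both sides of the arrow.

Then the second fragment. C5 stays bonded to C7, and C5-C7 rises to a double bond. That gives `[CH2:5]=[CH:7]c1ccoc1`, a furan carrying a two-carbon alkene. C7 ends as the alkene carbon with the furan ring and one hydrogen, and C5 ends as a terminal methylene with its two hydrogens. The stereocentre at C7 is gone in this product. The furan ring is drawn the same on both sides, and none of its bonds is among those that change.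

A path was followed from the saddle point down to both ends.

How far a bond has come means the share that it has made of its change in Wiberg bond order between the path's two ends; energies are electronic, at B3LYP-D3(BJ)/def2-SVP, in the gas phase, counted from the minimum at the reactant end of the path.

This step's barrier is 30.0 kcal/mol and its reaction energy -17.0 kcal/mol.

The saddle point has C5-C3 at 1.71 Å (bond order 0.65) and C7-O1 at 2.25 Å (bond order 0.16).

At the saddle point the two breaking bonds have come 56% of their way on the mean; its class, 142 steps computed alike, has a median of 59%, with eight of ten from 57% to 60%: this step lies at the lower edge of that span, within a point of its end.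

Halved at the median of their reaction energies, -14.7 kcal/mol, these steps show a median of 59% at the saddle points of the more downhill half and of 59% in the other half: within a point of each other: in this class the two halves do not part; this step is of the more downhill half.

Three classes computed alike, in the order of their median reaction energies, each with that median and with the median of how far the bonds have come at its saddle points: 123 steps of the kind a 1,3-dipolar cycloaddition of an azomethine ylide to an alkyne: -67.2 kcal/mol, 21%; this step's own class, 142 steps: -14.7 kcal/mol, 59%; 73 steps of the kind a 1,5-shift of an acyl group between the two oxygens of an enol ester of a 1,3-dicarbonyl compound: +0.3 kcal/mol, 50%.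

Of every 100 steps of this step's class 0 have the bond in C5-C3's place further along at the saddle point, 98 the one in C7-O1's place, and in 2 the two are level or no call can be made; in this step C7-O1 is the further along.

On a next step of this step's class allow for 2 points to either side of the class's median: eight of ten or more of its steps lie within that.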